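`C/[CH:6]=[CH:3]\N[NH:1][CH:8]=O`

How far apart do two kinds of calculation put the barrier of this step, and what do I allow for on a next step like it?

Start with the drawing, where a methyl group sits on C6 and a formyl group on N1: `C/[CH:6]=[CH:3]\N[NH:1][CH:8]=O>>C[CH:6]([CH:8]=O)[CH:3]1N[NH:1]1`. In this step, as in every member of its class, a carbon-carbon bond forms, a carbon-nitrogen bond forms, a carbon-nitrogen bond breaks and a carbon-carbon double bond becomes a single bond; the members are steps that start from one molecule, all from two public data sets and recomputed here. Of a structure only the changing bonds, and which of them have an atom in common, decide on membership; 10 non-hydrogen atoms is the largest member's size.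

The reactant is an open chain. C6 bears a hydrogen besides its methyl group and is joined by a double bond to C3, and the methyl group and the nitrogen on C3 stand on the same side of that double bond. C3 bears a hydrogen and an unlabelled nitrogen, which itself bears a hydrogen and is bonded to N1. N1 bears a hydrogen and the formyl carbon C8, which carries its own hydrogen and a double bond to oxygen. In the step, N1-C8 breaks and C8-C6 forms. N1-C3 forms, and C3-C6 drops to a single bond. At the saddle point C8, C6, C3 and N1 form a ring of four atoms. New in the product is a three-membered ring of C3, N1 and the unlabelled nitrogen, and C6 now bears the formyl group, the methyl group, a hydrogen and C3.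

Barriers from the minimum at the reactant end of the path, in electronic energy, in the gas phase, on geometries optimised at B3LYP-D3(BJ)/def2-SVP. This step's barrier is 74.5 kcal/mol at B3LYP-D3(BJ)/def2-SVP and 70.5 kcal/mol at ωB97M-V/def2-TZVP: it moves by -4.0 kcal/mol. Over 182 steps of the class, computed alike, that change has a median of -1.7 kcal/mol; its middle eight tenths run from -3.8 kcal/mol to +2.4 kcal/mol: this step lies under the lower end of that span. The class's median move, -1.7 kcal/mol, is smaller than the allowance, so it is the allowance that counts; what carries over to a next step computed alike is the barrier at B3LYP-D3(BJ)/def2-SVP plus the class's median, with an allowance of 4.1 kcal/mol, as an estimate of the barrier at ωB97M-V/def2-TZVP: in the class itself that held for eight of ten or more of the steps. Taken as it is, this step's barrier at B3LYP-D3(BJ)/def2-SVP misses the one at ωB97M-V/def2-TZVP by 4.0 kcal/mol; once the median is added the distance is 2.3 kcal/mol (the sum: 72.8 kcal/mol): within the allowance; the allowance is the greater distance from the median to an end of the span, so a step past the end nearer the median may still lie within it. This step is one of the 182 steps counted.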